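`CC(=O)OCC1(COC(C)=O)C[C:6](=[O+:8][O-:7])C1`

The bonds that have to change are C6-O7 and C6-O8, in the reaction as drawn: `CC(=O)OCC1(COC(C)=O)C[C:6](=[O+:8][O-:7])C1>>CC(=O)OCC1(COC(C)=O)C[C:6]2(C1)[O:8][O:7]2`. As drawn, from left to right, this step is a closure of a carbonyl oxide to a dioxirane. The molecule on the left is built on a four-membered ring of carbon atoms. One ring atom, C6, carries the carbonyl oxide unit and bears no hydrogen. C6 is tied to O8 by a double bond, and O8 in turn is tied to O7, which ends an open chain of three atoms. O8 carries a formal positive charge and O7 a formal negative charge, leaving the molecule neutral overall. On the ring carbon across from C6 stand two identical side arms. Each arm is an ester: a methylene group, then an oxygen, then a carbonyl carrying a methyl group. The molecule on the right is an isomer of the one on the left, with the same atoms and a new connection between them. The new bond is C6-O7, which closes the end of the chain back onto the carbon. C6-O8 drops to a single bond. The formal charges on O7 and O8 are gone in the drawn product. That product holds a three-membered ring of one carbon and two oxygens. C6 is now a spiro centre, shared by this new ring and the old carbon ring, and has four single bonds. The class is one in which one molecule becomes another; the two reaction energies told here are taken between the reactant and the product, each at its lowest located minimum, as the product side's energy less the reactant side's; a single level serves throughout, B3LYP-D3(BJ)/def2-SVP in the gas phase, for geometries and harmonic frequencies too; free energies are for ideal gases at 298.15 K, each species at 1 atm; the entropy term of a correction is minus that temperature times the change of entropy, so a loss of entropy gives it a plus sign. This step's reaction energy is -20.4 kcal/mol in electronic energy and -20.0 kcal/mol in free energy: a correction of +0.4 kcal/mol. The number of molecules stays the same, so translation and nearly all rotation carry over: the entropy term alone comes to +0.2 kcal/mol; the rest of the correction, +0.2 kcal/mol, is zero-point energy and thermal enthalpy. Over all 17,607 computed steps in which one molecule becomes another, whatever their class, none larger than 26 non-hydrogen atoms, the middle one of the corrections is +0.1 kcal/mol; four in five stay between -1.6 kcal/mol and +3.1 kcal/mol; for any such step of a class not counted here the rule by the count of molecules lets the electronic reaction energy stand as the estimate; margin 3.0 kcal/mol. Among 32 counted steps of this class the median correction is +1.1 kcal/mol; +0.3 kcal/mol to +1.6 kcal/mol holds four in five; this step lies inside that range. The class's own rule puts the reaction energy in free energy of a further step of the class at its electronic reaction energy plus 1.1 kcal/mol, margin 0.8 kcal/mol, that range's farthest reach from its median, which covers at least four in five of the counted steps; what the margin covers is the correction's spread, not the error of a reaction energy; 0.8 kcal/mol on a median correction of 1.1 kcal/mol: more than half: what the class adds for a further step is the direction of the correction more than a number. On this step the rule by the count of molecules adds nothing: -20.4 kcal/mol against -20.0 kcal/mol computed, 0.4 kcal/mol apart, inside the count's margin of 3.0 kcal/mol. The class's rule, worked likewise: -20.4 kcal/mol plus 1.1 kcal/mol gives -19.3 kcal/mol, and that lies 0.7 kcal/mol from the computed -20.0 kcal/mol, inside the class's margin of 0.8 kcal/mol; of the two the rule by the count of molecules lands nearer.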